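Look at the bonds that change in `C[C:3]1=[C:6](C)[C@@H:9](C2CC2)[C:7]1=O>>C[C:3](/[C:6](C)=[CH:9]\C1CC1)=[C:7]=O`. C7-C9 breaks, and the drawing shows no new bond between atoms that were apart. C7-C3 rises to a double bond, C6-C9 rises to a double bond, and C3-C6 drops to a single bond. What sits on each atom? C3 and C6 each carry a methyl group, C9 carries a hydrogen and the cyclopropyl group, and C7 is the carbonyl carbon. C3, C6, C9 and C7 make up the ring that opens. Where do those groups go? They stay on the same carbons. In the product C9 is an alkene carbon, and C7 carries two double bonds, one to C3 and one to oxygen.

As drawn, from left to right, this step is an electrocyclic ring opening of a cyclobutenone to a vinylketene.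

So you know what has to happen to the bonds. What you do not know yet is the cost. How high is the barrier? From where do you count it? How far does it move when the method changes? And where does the step end, in energy?

What follows is electronic energy at ωB97M-V/def2-TZVP on geometries from B3LYP-D3(BJ)/def2-SVP in the gas phase, with each barrier counted from the reactant at its lowest located minimum, wherever nothing else is named. The step faces a 34.6 kcal/mol barrier at ωB97M-V/def2-TZVP//B3LYP-D3(BJ)/def2-SVP in the gas phase, in electronic energy, above the reactant at its lowest located minimum.

Is that the one number you can quote for this saddle point? Ask where the count starts. The path from the saddle point runs down to a minimum at its reactant end, and that minimum is a starting point of its own. Counted from there, the step has a 34.1 kcal/mol barrier at ωB97M-V/def2-TZVP//B3LYP-D3(BJ)/def2-SVP in the gas phase, in electronic energy, above the minimum at the reactant end of the path.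

Now keep the structures as they are and change the method. What happens to the energies on top of the same geometries? One set of structures, the saddle point and the minima on both sides as optimised at B3LYP-D3(BJ)/def2-SVP, gives a barrier in electronic energy above the reactant at its lowest located minimum in the gas phase of 31.5 kcal/mol at B3LYP-D3(BJ)/def2-SVP, 29.7 kcal/mol at B3LYP-D3(BJ)/def2-TZVP, 35.7 kcal/mol at ωB97X-D/6-311+G(d,p) and 34.6 kcal/mol at ωB97M-V/def2-TZVP. How far does each one move from its reference? Take the first case: with B3LYP-D3(BJ)/def2-SVP as the reference, B3LYP-D3(BJ)/def2-TZVP//B3LYP-D3(BJ)/def2-SVP gives a barrier, counted from the reactant at its lowest located minimum, that is 1.8 kcal/mol lower, in electronic energy in the gas phase. Now the second case: with B3LYP-D3(BJ)/def2-SVP as the reference, ωB97X-D/6-311+G(d,p)//B3LYP-D3(BJ)/def2-SVP gives a barrier, counted from the reactant at its lowest located minimum, that is 4.2 kcal/mol higher, in electronic energy in the gas phase.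

That leaves the far end of the path, the open chain with its two double bonds at C7. How does it sit in energy against the reactant? The step carries a 6.2 kcal/mol reaction energy at ωB97M-V/def2-TZVP//B3LYP-D3(BJ)/def2-SVP in the gas phase, in electronic energy, between the minima at the two ends of the path. It also carries a 4.5 kcal/mol reaction energy at B3LYP-D3(BJ)/def2-SVP in the gas phase, in electronic energy, between the minima at the two ends of the path.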